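The forecaster could see the drawn structures, the list of bonds that change, and the setting of the calculation; it could see no length, no bond order and no energy. The reaction is `C=[CH:3][C:6](=O)[NH:8]CN>>NC[N:8]=[C:6]=O.C=[CH2:3]`. In the reactant `C=[CH:3][C:6](=O)[NH:8]CN`, the carbonyl carbon C6 carries the vinyl carbon C3 on one side and the nitrogen N8 on the other, and N8 carries H8 and an aminomethyl group. On the product side stand two molecules, `NC[N:8]=[C:6]=O` and `C=[CH2:3]`. Setting the two sides next to each other, C3-H8 forms, N8-H8 breaks and C6-C3 breaks, and the drawn structures show that N8-C6 rises to a double bond. The reacting atoms N8, C6, C3 and H8 close a ring of four atoms at the transition state.

From this alone the forecaster reasoned toward a barrier. It pictured a small ring in which the hydrogen would have to bend away from its usual place on the amide nitrogen. The forecaster thought that a hydrogen shift of this kind, coupled to the cleavage of a carbon-carbon sigma bond, should be costly. It reasoned further that the departing vinyl fragment would behave like a carbanion and would be a poor leaving group. In the forecaster's view the aminomethyl group on nitrogen should do little to help the nascent cumulated product.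

For the geometry, the forecaster assumed that the carbanion-like carbon would be very basic, so the hydrogen should sit somewhat beyond the middle of its transfer. The forecaster expected the carbon-carbon bond to be substantially stretched from its reactant value. The forecaster judged that this advanced cleavage, with a product side expected to lie above the reactant, should put the transition state late.

Bond orders (Wiberg, IAO basis) and IAO charges are ours, at B3LYP-D3(BJ)/def2-SVP on the geometries of the RGD1 data set. The saddle point and the energies are that set's own: electronic energies at B3LYP-D3/TZVP in the gas phase, each side as the set optimised it, each molecule on its own. The set assigned the saddle point to this reaction with a trained classifier, and it reports no path followed from it at a DFT level.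

The geometry of the four-membered ring comes before the energies. For the new bond to hydrogen, the optimised saddle point has a C3-H8 distance of 1.26 Å at the transition state, and the forecast of 1.40 Å for C3-H8 was 0.14 Å too long, which counts as a hit. Its partner on the nitrogen side shows an N8-H8 distance of 1.51 Å. The carbon-carbon bond is the next to ask about. The same structure has a C6-C3 distance of 1.72 Å. The forecast of 2.00 Å for C6-C3 was 0.28 Å too long.

Bond orders describe the same picture in another currency. The analysis assigns a bond order of 0.49 for C3-H8 and a bond order of 1.49 for N8-C6. For the two breaking bonds, the bond order of C6-C3 at the transition state, 0.62, is larger than that of N8-H8, 0.28. Expressed as shares of each bond's change between the reactant and the products, C3-H8 has made 51% of its change in bond order at the transition state, N8-H8 has made 69% of its change in bond order, and C6-C3 has made 37% of its change in bond order. Among the breaking bonds, N8-H8 is further along than C6-C3 at the transition state. How evenly the changes are spread is expressed by a synchronicity of 0.84 at the transition state. Across all of them, the three forming and breaking bonds have made 53% of their change in bond order on average at the transition state. On where the saddle point stands between the two sides, the blind forecast that the transition state would be late does not hold: the saddle point is central.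

What is and is not shown here deserves a note: these are numbers for three stationary pictures, and the shares compare bonds within the one picture at the saddle point.

The energies remain. Between the reactant and the two products the data set gives a reaction energy of 19.0 kcal/mol. For the back reaction, the addition of ethene's carbon-hydrogen bond across N8-C6, there is a reverse barrier above the separate products that comes to 57.9 kcal/mol. In the forward direction the elimination faces a barrier above the reactant that comes to 77.0 kcal/mol, and the blind forecast of 77.0 kcal/mol for the barrier was exactly right, which counts as a hit.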